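The one bond that has to be made in `C/[N:8]=[C:1](\c1ccc(-c2ccccc2)cc1)[N:2]=[N+:7]=[N-:9]>>C[n:8]1[c:1](-c2ccc(-c3ccccc3)cc2)[n:2][n:7][n:9]1` is N8-N9, and the drawing breaks no bond between any two atoms. As drawn, from left to right, this step is an azide-tetrazole ring closure. Reactant and product are isomers, since the step joins two atoms of one molecule. The reactant is an open chain: a methyl group stands on N8, N8 is doubly bonded to C1, and C1 carries a biphenylyl group as well as the azide group, whose three nitrogens run N2, N7, N9 outward from C1. The biphenylyl group is a benzene ring bound to C1, with a phenyl ring at its para position. Within the azide group, N7 bears the formal positive charge and the terminal N9 the formal negative charge. The product carries no formal charges; it is a tetrazole, a five-membered ring of one carbon and four nitrogens, closed by N8-N9. Written with localised bonds, C1-N2 rises to a double bond, and N8-C1 and N2-N7 each drop to a single bond. N8 is bonded in the product to three atoms: the methyl carbon, C1 and N9. N9, the end of a chain in the reactant, has two ring neighbours in the product, N7 and N8. One level serves throughout, B3LYP-D3(BJ)/def2-SVP, and the energies are electronic; the geometries are those optimised in the gas phase, and a solvent model enters by single-point energies on them; barriers are heights above the reactant at its lowest located minimum. For this step a barrier of 13.0 kcal/mol in the gas phase stands beside one of 12.4 kcal/mol in a conductor-like polarizable continuum model of acetonitrile, and the shift is -0.6 kcal/mol. With 414 steps of this class counted, the median of the shifts is -1.2 kcal/mol, and -1.8 kcal/mol to -0.5 kcal/mol is the span of eight in ten; this step belongs to those counted and lies within that span. With a further step of the class in view, to get the barrier in the conductor-like model of acetonitrile, take 1.2 kcal/mol off the one in the gas phase, the margin being 0.7 kcal/mol (so far does the span reach from its median); the margin tells how well the one medium's barrier can stand in for the other's, nothing on the continuum model's accuracy; with 0.7 kcal/mol of margin on 1.2 kcal/mol, eight cases of ten share the sign of the shift, while its size runs from -1.8 kcal/mol to -0.5 kcal/mol. For the step at hand, 13.0 kcal/mol less 1.2 kcal/mol gives 11.8 kcal/mol; computed in the conductor-like model of acetonitrile, the barrier is 12.4 kcal/mol; the two lie 0.6 kcal/mol apart, inside the margin; with nothing taken off the gap would be the same, 0.6 kcal/mol.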